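`CC[C:1]#[N+:9][N-:3]C.CCC[C:6]#[N:8]`

Look at the ring of five atoms in which the bonds change: C1, N9 and N3 come from one partner, C6 and N8 from the other. Here is the reaction as drawn, and I want you to keep its labels in front of you: `CC[C:1]#[N+:9][N-:3]C.CCC[C:6]#[N:8]>>CCC[c:6]1[n:3](C)[n:9][c:1](CC)[n:8]1`. As drawn, from left to right, this step is a 1,3-dipolar cycloaddition of a nitrile imine to a nitrile.

Now read the left side with me. In the nitrile imine, C1 carries the ethyl group and is joined to N9 by a triple bond. N9 bears a formal positive charge and is bonded to N3, which bears a formal negative charge and the methyl group. In the nitrile, C6 carries the propyl group and is joined to N8 by a triple bond.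

Now read the right side. You see a ring of five atoms. In it, C1 is bonded to N9 and N8, while C6 is bonded to N8 and N3. The ethyl, propyl and methyl groups stay on C1, C6 and N3. Two bonds form, C1-N8 and N3-C6. Each of them joins an end of the nitrile imine to an end of the nitrile.

Here is the convention for our walk along the path: energies are given in electronic energy at B3LYP-D3(BJ)/def2-SVP in the gas phase, unless something else is named, and a barrier is counted from the complex of the two partners. For the bonds, bond orders are Wiberg bond orders in the IAO basis and charges are IAO charges.

Now you follow the reaction from the reactant end. Keep your eye on C1, N8, N3 and C6, the atoms of the two new bonds. At 2% of the stretch of the path in which the bonds change the electronic energy at B3LYP-D3(BJ)/def2-SVP in the gas phase is 10.7 kcal/mol above the complex of the two partners, with C1-N8 at 2.50 Å (bond order 0.06), N3-C6 at 2.52 Å (0.08).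

Where does the transition state lie? The transition state lies at 29% of the stretch of the path in which the bonds change. How high does it stand? The calculation arrives at a barrier in electronic energy above the complex of the two partners at B3LYP-D3(BJ)/def2-SVP in the gas phase that comes to 14.1 kcal/mol. Beside it stands a barrier in electronic energy above the complex of the two partners at ωB97M-V/def2-TZVP//B3LYP-D3(BJ)/def2-SVP in the gas phase that comes to 15.1 kcal/mol. How far have the bond changes come at the transition state? Judged by how far the bond changes have come at the transition state, 18% on average (under 40% early, over 60% late), the transition state is early; the per cent of the stretch says where it lies on the way, which is another measure. The path runs in one stage.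

Now look at C1-N8 and N3-C6 once more. At 73% of the stretch of the path in which the bonds change the electronic energy at B3LYP-D3(BJ)/def2-SVP in the gas phase is 19.8 kcal/mol below the complex of the two partners, with C1-N8 at 1.58 Å (bond order 0.96), N3-C6 at 1.80 Å (0.80). At 73% of that stretch the path is not yet at its end: the energy there lies 53.2 kcal/mol above the minimum at the product end of the path. The step as a whole carries a -73.0 kcal/mol reaction energy in electronic energy between the minima at the two ends of the path at B3LYP-D3(BJ)/def2-SVP in the gas phase.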